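`c1coc([C:9](=[O:8])[SiH3:3])n1>>c1coc([C:9][O:8][SiH3:3])n1`

`Clc1ccccc1[C:9](=[O:8])[SiH3:3]>>Clc1ccccc1[C:9][O:8][SiH3:3]`

The two reactions drawn here belong to one class: read from left to right, each is a 1,2-shift of silicon from carbon to oxygen in an acylsilane.

The single change between the two structures is the group on C9. The oxazol-2-yl member carries there a five-membered ring in which one oxygen and one nitrogen are both bonded to the ring carbon that holds C9. The 2-chlorophenyl member carries a benzene ring with a chlorine on the ring carbon adjacent to the one that holds C9. Everything else in the two reactants is common: C9 is a carbonyl carbon, double-bonded to O8, and it also holds a silyl group whose silicon, Si3, bears three hydrogens. In both members the Si3-O8 bond forms and the Si3-C9 bond breaks, while C9-O8 drops to a single bond. C9 is the atom whose bond to Si3 breaks, and the varied group stands directly on it; the bond from C9 to the group is drawn alike on both sides. In each product the silyl group sits on O8, and C9 carries two bonds, one to O8 and one to the ring. Each product is a silyloxycarbene, bearing the oxazol-2-yl ring in one member and the 2-chlorophenyl ring in the other.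

At 1.0 kcal/mol or less a gap counts as too close to call; all barriers here are electronic energies in the gas phase; a barrier means, for both members, the height above the reactant at its lowest located minimum; the geometries come from B3LYP-D3(BJ)/def2-SVP for both levels. At B3LYP-D3(BJ)/def2-SVP one finds a barrier of 39.4 kcal/mol for the oxazol-2-yl member and of 35.2 kcal/mol for the 2-chlorophenyl member: the two lie 4.2 kcal/mol apart, and the 2-chlorophenyl member has the lower barrier. The barriers at B3LYP-D3(BJ)/def2-TZVP are 35.9 kcal/mol for the oxazol-2-yl member and 31.1 kcal/mol for the 2-chlorophenyl member: the 2-chlorophenyl member has the lower one, by 4.8 kcal/mol. Set against B3LYP-D3(BJ)/def2-SVP, B3LYP-D3(BJ)/def2-TZVP moves the oxazol-2-yl member's barrier by -3.5 kcal/mol and the 2-chlorophenyl member's by -4.1 kcal/mol: the gap (the 2-chlorophenyl member's barrier less the oxazol-2-yl member's) goes from -4.2 kcal/mol to -4.8 kcal/mol and so moves by 0.6 kcal/mol. For the 98 pairs counted in this class, which 80 reactions make up, the same change of level moves a barrier by 3.5 kcal/mol in the median and a pair's gap by 0.2 kcal/mol, sizes without sign; eight of ten gaps move by 0.5 kcal/mol or less; among the 60 pairs with a called gap at B3LYP-D3(BJ)/def2-SVP the order is the same at B3LYP-D3(BJ)/def2-TZVP for 57, the other way round for none and too close to call for 3; the count holds this pair too. Turning to a further pair of the class, the gap at B3LYP-D3(BJ)/def2-TZVP is usually found within 0.5 kcal/mol of the gap at B3LYP-D3(BJ)/def2-SVP; a barrier by itself moves by 3.5 kcal/mol in the median, at least twice as far as a gap (0.2 kcal/mol); these numbers leave aside how near either level comes to the truth. This pair's gap moves by 0.6 kcal/mol, beyond the 0.5 kcal/mol that eight of ten keep; the 2-chlorophenyl member has the lower barrier at B3LYP-D3(BJ)/def2-SVP and at B3LYP-D3(BJ)/def2-TZVP alike: the order holds.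

How often such an estimate holds was counted on some computed cases of the class; for further cases it may hold less often.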